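Which bonds have to be made and broken when these two molecules react, `CC(C)(C1CCC1)[C:2]#[CH:6].C[S:1][OH:3]>>CC(C)(C1CCC1)/[CH:2]=[CH:6]/[S@:1](C)=[O:3]`?

C2-H3 and C6-S1 have to form, and O3-H3 has to break. The step drawn here, read from left to right, is a syn addition of a sulfenic acid to an alkyne over five centres, giving the vinyl sulfoxide.

Take the alkyne. C6, the end carbon that takes the sulfur, bears one hydrogen; C2, which takes H3, is joined to a carbon that carries two methyl groups and a cyclobutyl ring of four carbons. In the sulfenic acid, S1 bears a methyl group and is joined to O3, and O3 bears H3. C2-C6, drawn triple in the alkyne, is drawn double in the product, where S1 on C6 and the alkyl group on C2 lie on opposite sides of that double bond. The sulfur-oxygen link, drawn single in the acid, is drawn double in the vinyl sulfoxide. There S1 bears the methyl group, O3 and C6, and the drawing gives it one defined configuration.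

The level is B3LYP-D3(BJ)/def2-SVP throughout, and the kind of energy is electronic; no structure was relaxed in a solvent model: each such model acts on the gas-phase geometries as they are; as its zero a barrier has the separated molecules. For this step a barrier of 8.8 kcal/mol in the gas phase stands beside one of 10.5 kcal/mol in a conductor-like polarizable continuum model of toluene: a change of +1.7 kcal/mol. Among the steps counted for the class, 338 in all, the median shift of the barrier is +1.8 kcal/mol; eight of ten lie between +1.4 kcal/mol and +2.1 kcal/mol; this step is one of the counted; it lies within that span. With a further step of the class in view, the class's rule gives that step's barrier in the conductor-like model of toluene as the one in the gas phase plus 1.8 kcal/mol, plus or minus 0.4 kcal/mol, the span's greatest distance from the median; no error of a continuum model is in that margin, only the spread of the shift. This step's barrier by the rule is 8.8 kcal/mol plus 1.8 kcal/mol, which is 10.6 kcal/mol; the barrier computed in the conductor-like model of toluene is 10.5 kcal/mol, a distance of 0.1 kcal/mol, inside the margin; the barrier in the gas phase, left as it is, lies 1.7 kcal/mol from the value computed in the conductor-like model of toluene.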